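Notes to self on this step, with the structures as drawn: `C[C:4](C)([CH:6]=[CH2:10])[O:7][c:1]1c(cc(C(=O)N2Cc3c(C2)cccc3)[c:3](O)[cH:2]1)N1c2ccccc2CC1>>c1cc2CCN(C3=CC(C(=O)N4Cc5ccccc5C4)=[C:3](O)[C@H:2]([CH2:10][CH:6]=[C:4](C)C)[C:1]3=[O:7])c2cc1`. The reaction is the Claisen rearrangement of an allyl aryl ether.

On the ether side, C4 carries two methyl groups and the alkene carbon C6, whose partner C10 is a terminal methylene. O7 joins C4 to the ring at C1. One ring neighbour of C1 is C2, which bears a hydrogen. The other ring neighbour of C1 bears the nitrogen of a fused amine ring. Beside C2 stands C3 with its hydroxyl group, and the ring carbon next to C3 carries an amide carbonyl.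

Two bonds have to change outright: C10-C2 forms and C4-O7 breaks. The product needs more besides. O7-C1 becomes a double bond, C6-C4 turns into a double bond, and C10-C6 drops to a single bond. C1-C2 and C2-C3 each drop to a single bond, and C2 ends up holding its hydrogen and the new side chain.

What do the two outer pictures give for the bonds in question? The optimised structures have C4-O7 of length 1.46 Å at the reactant end and a C10-C2 distance of 1.57 Å at the product end of the path. And how long are these two bonds at the saddle point? That structure has 2.19 Å for C10-C2 and 2.10 Å for C4-O7 at the transition state.

Next, GFN2-xTB yielded the bond orders, of Wiberg's kind. What bond orders go with those distances? The saddle point has C10-C2 with a bond order of 0.32 at the saddle and C4-O7 with a bond order of 0.28. The ring around C2 has C1-C2 with a bond order of 1.22 and C2-C3 with a bond order of 1.22. The three-carbon unit has C6-C4 with a bond order of 1.39 and C10-C6 with a bond order of 1.51. The oxygen side has O7-C1 with a bond order of 1.44.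

Now the energies: how high is the saddle point, and where does the step finish? For the conventions, numbers mean gas-phase electronic energy, measured from the starting minimum, unless said otherwise. The origin of the geometries and energies is a neural network potential, OrbMol v2. For this step the calculation finds a barrier that comes to 29.9 kcal/mol. Next to it stands a reaction energy that comes to 3.6 kcal/mol between the path's two minima. One starting conformer lies behind the barrier. The potential imitates ωB97M-V/def2-TZVPD. The energy of the saddle point was lowered by three tenths of a kcal/mol, to match DFT on similar steps.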